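Two substituents sit on the reacting atoms in `C[c:5]1[n:9][n:2][n:7](-c2ccc(-c3ccccc3)cc2)[n:8]1>>C[C:5]#[N+:8][N-:7]c1ccc(-c2ccccc2)cc1.[N:9]#[N:2]`: a methyl group on C5 and, on N7, a phenyl ring that carries a second phenyl ring in its para position. The tetrazole ring is five-membered, with C5 bonded to N9 and N8, and N7 bonded to N2 and N8. N8 stands between the two substituted atoms, while N9 and N2 are the other two ring atoms that bear no group. C5-N9 breaks and N7-N2 breaks, and N9 and N2 leave as dinitrogen. What remains is an open chain of C5, N8 and N7, drawn with a triple bond from C5 to N8, a formal positive charge on N8 and a formal negative charge on N7. The step drawn here, read from left to right, is a loss of dinitrogen from a 2,5-disubstituted tetrazole to a nitrile imine.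

The saddle point of this step and the minima on both sides were optimised at B3LYP-D3(BJ)/def2-SVP, and every other level here is a single point on those geometries. How high is the barrier at each level, and how far does the number differ from one level to the next? What separates the two sides of the step at each of them? The level is B3LYP-D3(BJ)/def2-SVP in the gas phase and the energies are given in electronic energy, unless something else is named; a barrier is counted from the reactant at its lowest located minimum.

The shifts come ahead of the barriers themselves, one level at a time. For the first of the four other levels, in electronic energy in the gas phase, the change from B3LYP-D3(BJ)/def2-SVP to M06-2X/def2-TZVP//B3LYP-D3(BJ)/def2-SVP raises the barrier, counted from the reactant at its lowest located minimum, by 6.5 kcal/mol. For the second, in electronic energy in the gas phase, the change from B3LYP-D3(BJ)/def2-SVP to PBE0-D3(BJ)/def2-TZVP//B3LYP-D3(BJ)/def2-SVP raises the barrier, counted from the reactant at its lowest located minimum, by 6.3 kcal/mol. The remaining two share one functional and differ in basis set. With the first of these, in electronic energy in the gas phase, the change from B3LYP-D3(BJ)/def2-SVP to ωB97X-D/def2-SVP//B3LYP-D3(BJ)/def2-SVP raises the barrier, counted from the reactant at its lowest located minimum, by 10.8 kcal/mol. With the second, in electronic energy in the gas phase, the change from B3LYP-D3(BJ)/def2-SVP to ωB97X-D/def2-TZVP//B3LYP-D3(BJ)/def2-SVP raises the barrier, counted from the reactant at its lowest located minimum, by 7.9 kcal/mol.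

Now the barriers, in the same order, opening with the level of the geometries. The calculation gives a 39.0 kcal/mol barrier in electronic energy above the reactant at its lowest located minimum at B3LYP-D3(BJ)/def2-SVP in the gas phase. The first single point yields a 45.5 kcal/mol barrier in electronic energy above the reactant at its lowest located minimum at M06-2X/def2-TZVP//B3LYP-D3(BJ)/def2-SVP in the gas phase. The second returns a 45.3 kcal/mol barrier in electronic energy above the reactant at its lowest located minimum at PBE0-D3(BJ)/def2-TZVP//B3LYP-D3(BJ)/def2-SVP in the gas phase. The third brings a 49.8 kcal/mol barrier in electronic energy above the reactant at its lowest located minimum at ωB97X-D/def2-SVP//B3LYP-D3(BJ)/def2-SVP in the gas phase. The fourth brings a 46.9 kcal/mol barrier in electronic energy above the reactant at its lowest located minimum at ωB97X-D/def2-TZVP//B3LYP-D3(BJ)/def2-SVP in the gas phase.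

The reaction energies take the same order. The tetrazole and its two products stand apart by a reaction energy of 21.7 kcal/mol in electronic energy between the separate, relaxed molecules of the two sides at B3LYP-D3(BJ)/def2-SVP in the gas phase. The first single point has a reaction energy of 18.4 kcal/mol in electronic energy between the separate, relaxed molecules of the two sides at M06-2X/def2-TZVP//B3LYP-D3(BJ)/def2-SVP in the gas phase. The second has a reaction energy of 27.0 kcal/mol in electronic energy between the separate, relaxed molecules of the two sides at PBE0-D3(BJ)/def2-TZVP//B3LYP-D3(BJ)/def2-SVP in the gas phase. The third has a reaction energy of 28.5 kcal/mol in electronic energy between the separate, relaxed molecules of the two sides at ωB97X-D/def2-SVP//B3LYP-D3(BJ)/def2-SVP in the gas phase. The fourth has a reaction energy of 22.3 kcal/mol in electronic energy between the separate, relaxed molecules of the two sides at ωB97X-D/def2-TZVP//B3LYP-D3(BJ)/def2-SVP in the gas phase.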